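Which bonds have to be made in `O=[N+]([O-])c1ccc([C:8]#[N+:1][CH2-:7])cc1.C1CC1[C:6]#[CH:4]>>O=[N+]([O-])c1ccc([C:8]2=[N:1][CH2:7][CH:4]=[C:6]2C2CC2)cc1`? C8-C6 and C7-C4, two new carbon-carbon bonds, and you find them by matching the labels on the two sides. The step drawn here, read from left to right, is a 1,3-dipolar cycloaddition of a nitrile ylide to an alkyne.

What do you have on the left? The nitrile ylide, `O=[N+]([O-])c1ccc([C:8]#[N+:1][CH2-:7])cc1`, offers a chain of three atoms: C8, N1 and C7. C8 carries a benzene ring with a nitro group para to it and is triple-bonded to N1, which bears a formal positive charge. C7 is a methylene carbon with a formal negative charge, singly bonded to N1. And the partner? The alkyne `C1CC1[C:6]#[CH:4]` has C6 triple-bonded to C4, with a cyclopropyl group on C6 and a hydrogen on C4.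

Which end meets which? C8 joins C6, the carbon with the cyclopropyl group, and C7 joins C4, the carbon with the hydrogen. C6-C4 drops from a triple to a double bond as drawn, and the triple bond between C8 and N1 becomes a double bond.

What is new in the product, `O=[N+]([O-])c1ccc([C:8]2=[N:1][CH2:7][CH:4]=[C:6]2C2CC2)cc1`? A five-membered ring of C8, N1, C7, C4 and C6, with no formal charges left. N1 is now a neutral imine nitrogen, and C7 is a ring methylene bound to C4. C4 bears one hydrogen, and C6 now bonds to C8 as well as to its cyclopropyl group.

Barriers from the separated molecules, in electronic energy, in the gas phase, on geometries optimised at B3LYP-D3(BJ)/def2-SVP. 8.8 kcal/mol at M06-2X/def2-TZVP, 8.1 kcal/mol at ωB97M-V/def2-TZVP: this step's barrier moves by -0.7 kcal/mol between the two. The class's own record, 143 steps computed alike: a median move of -0.4 kcal/mol, eight of ten from -0.7 kcal/mol to 0.0 kcal/mol: this step lies at the lower edge of that span. A small median move, -0.4 kcal/mol: the allowance is what to mind; for a next step computed alike expect the barrier at ωB97M-V/def2-TZVP within 0.4 kcal/mol of its barrier at M06-2X/def2-TZVP plus the class's median: it held in eight of ten or more of these steps. If nothing is added, this step's barrier at M06-2X/def2-TZVP is 0.7 kcal/mol off the one at ωB97M-V/def2-TZVP; once the median is added the distance is 0.3 kcal/mol (the sum: 8.4 kcal/mol): within the allowance. This step does not belong to the 143 steps counted.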